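Student: When someone quotes "the barrier" for this cycloaddition, which number do they mean?

Tutor: Start with the structures. The diene `[CH2:1]=[CH:4]/[CH:9]=[CH:6]/C` carries a methyl group on C6, while its other terminus, C1, is a plain methylene end. The alkene `[CH2:7]=[CH:3]C(N)=O` bears the amide group on C3, and C7 is unsubstituted. C1-C7 forms and C6-C3 forms, so a six-membered ring closes, with methyl and amide on neighbouring ring carbons in `C[C@@H:6]1[CH:9]=[CH:4][CH2:1][CH2:7][C@H:3]1C(N)=O`. Inside the diene, C1-C4 drops to a single bond, C9-C6 drops to a single bond, and C4-C9 rises to a double bond; C7-C3 drops to a single bond. The transition state is the exo one, with a ring of six reacting atoms.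

Before any calculation, a forecaster reasoned that the amide should pull on the alkene only moderately. It reasoned that the barrier should therefore be moderate as well. For the reaction energy, the forecaster argued that two pi bonds would be traded for two sigma bonds, and that the conjugation lost on the alkene side should be partly offset by the alkene kept in the ring.

Now a convention is needed: energies are given in electronic energy at ωB97M-V/def2-TZVP//B3LYP-D3(BJ)/def2-SVP in the gas phase, unless something else is named, and a barrier is counted from the separated molecules. For the saddle point the calculation gives a barrier of 16.7 kcal/mol in electronic energy above the separated molecules at ωB97M-V/def2-TZVP//B3LYP-D3(BJ)/def2-SVP in the gas phase. On the height of the climb: the blind forecast of 20.5 kcal/mol for the barrier in electronic energy above the separated molecules at ωB97M-V/def2-TZVP//B3LYP-D3(BJ)/def2-SVP in the gas phase was 3.8 kcal/mol too high. The whole step has a reaction energy in electronic energy between the separate, relaxed molecules of the two sides at ωB97M-V/def2-TZVP//B3LYP-D3(BJ)/def2-SVP in the gas phase that comes to -45.8 kcal/mol. The blind forecast of -40.0 kcal/mol for the reaction energy in electronic energy between the separate, relaxed molecules of the two sides at ωB97M-V/def2-TZVP//B3LYP-D3(BJ)/def2-SVP in the gas phase was 5.8 kcal/mol too high.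

The same saddle point then takes other values as the kind of energy changes. With vibrations at rest included, going from electronic energy to electronic energy with zero-point energy at B3LYP-D3(BJ)/def2-SVP in the gas phase raises the barrier, counted from the separated molecules, by 2.4 kcal/mol. One step on, going from electronic energy to enthalpy at B3LYP-D3(BJ)/def2-SVP in the gas phase raises the barrier, counted from the separated molecules, by 1.2 kcal/mol. The free energy comes next: going from electronic energy to free energy (harmonic, 1 atm) at B3LYP-D3(BJ)/def2-SVP in the gas phase raises the barrier, counted from the separated molecules, by 15.9 kcal/mol. The treatment of low modes after Grimme lets each vibration's entropy lie between that of a harmonic oscillator and that of a free rotor, closer to the rotor the softer the vibration, while zero-point energy and enthalpy stay harmonic. With it, going from electronic energy to free energy (low modes after Grimme, 1 atm) at B3LYP-D3(BJ)/def2-SVP in the gas phase raises the barrier, counted from the separated molecules, by 16.2 kcal/mol. Changing the standard state of the harmonic free energy leads to a barrier of 30.7 kcal/mol in free energy (harmonic, 1 M) above the separated molecules at ωB97M-V/def2-TZVP//B3LYP-D3(BJ)/def2-SVP in the gas phase.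

Last comes the starting point of the count. The two partners can first form a complex, and from there the computed value is a barrier of 18.2 kcal/mol in electronic energy above the complex of the two partners at ωB97M-V/def2-TZVP//B3LYP-D3(BJ)/def2-SVP in the gas phase.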